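`[CuH:1]<-1(<-[CH2:4]=[CH:3]1CN[S@+](=NC(Nc1ccc(Cl)cc1)=O)([O-])c1ccc(C)cc1)<-[C]1N(C)C(C)=C(C)N1C`

Start with the groups on the metal: copper, labelled Cu1, carries the hydride H1 and the alkene C3-C4, and a third group completes the set. Here is the step, and keep your eye on that metal while you read it: `[CuH:1]<-1(<-[CH2:4]=[CH:3]1CN[S@+](=NC(Nc1ccc(Cl)cc1)=O)([O-])c1ccc(C)cc1)<-[C]1N(C)C(C)=C(C)N1C>>[Cu:1](<-[C]1N(C)C(=C(N1C)C)C)[CH2:4][CH2:3]CN[S@@+](=NC(=O)Nc1ccc(Cl)cc1)(c1ccc(cc1)C)[O-]`

What is the third group? In the starting complex Cu1 holds a tetramethyl imidazolylidene carbene. That carbene stays on Cu1 at both ends of the drawing, a spectator in this step. And how do you read the marks around the metal? Arrows in the drawing mark atoms through which ligands lend electrons to the metal, and arrows from neighbouring carbons stand for one side-on hold.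

Now turn to the rest of the molecule. C3 carries a tail that ends in a sulfonimidamide group, and that group bears a methylphenyl ring and a urea with a chlorophenyl end. The tail looks the same on both sides of the drawing, and you can leave it there.

Which atoms move? By the drawing, C3-H1 forms while Cu1-H1 and Cu1-C3 break. What happens here is the shift of a hydride from copper to the inner carbon of a bound alkene. Read the end of the drawing and you find an alkyl group on copper: C4 is now a methylene bonded to Cu1 and to C3, and C3 holds the former H1 beside its own hydrogen.

Two things stay open in the drawing, and you are entitled to ask about both. Which way does the hydride add? The direction of addition was set by the drawing and not found by the calculation, and the direction that puts Cu1 on C3 is not told here. Does any other group of the molecule get a turn? No other reactive group of the molecule was examined.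

Both geometries and energies were produced by the neural network potential OrbMol v2; the potential was trained to reproduce ωB97M-V/def2-TZVPD, and geometries and energies carry a correction from a small network, which learned at that level from related steps but from none that leave copper on the end carbon. Which spin state applies? All three points were calculated as singlets.

Now the shape, point by point. What does the moving hydrogen do? Cu1-H1 is 1.57 Å in the starting form and 1.62 Å at the top of the barrier, and at the top of the barrier C3-H1 is 1.60 Å. What about the carbon that lets go of the metal? Cu1-C3 moves from 2.01 Å in the starting form to 2.03 Å at the top of the barrier. And the alkene bond itself? C3-C4 goes from 1.39 Å in the starting form to 1.44 Å at the top of the barrier. What about the final form? Bond lengths at the end are not given, as too few were checked.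

Last come the energies. The zero is the first minimum, in gas-phase electronic energy. From the starting form you climb an 11.8 kcal/mol barrier. The barrier is that of a single initial conformer. The end lies 24.8 kcal/mol below the start, and climbing out of the final form takes a return barrier of 36.6 kcal/mol. Keep one caveat in mind when you read these figures: electronic energies include no zero-point energy, and a hydrogen moves in this step.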